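`Clc1ccc([N:3]=[N+:6]=[N-:1])cc1.N#C[C:9](C#N)=[CH2:5]`

Two bonds have to be made in this step, N3-C5 and N1-C9, and the reaction as drawn is `Clc1ccc([N:3]=[N+:6]=[N-:1])cc1.N#C[C:9](C#N)=[CH2:5]>>N#C[C:9]1(C#N)[N:1]=[N:6][N:3](c2ccc(Cl)cc2)[CH2:5]1`. No bond is drawn as breaking. On the left stands the azide `[N-:1]=[N+:6]=[N:3]c1ccc(Cl)cc1`: N3 carries the ring with the chlorine, N6 is the central nitrogen with its formal positive charge, and N1 is the terminal nitrogen with its formal negative charge. The other reactant is the alkene `[CH2:5]=[C:9](C#N)C#N`, in which C5 is a methylene end and C9 bears the two cyano groups. C5-C9 drops to a single bond, and so does N3-N6. In the product, N1 is bonded to C9 and N6, while N3 is bonded to C5, N6 and the ring with the chlorine. The new ring of the product has five atoms.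

The step drawn here, read from left to right, is a 1,3-dipolar cycloaddition of an azide to an alkene.

The path has a single stage.

Two things stand open about this path: where its transition state lies and how high it stands. The energies and bond orders that come next need a convention. The level is B3LYP-D3(BJ)/def2-SVP in the gas phase, the energies are given in electronic energy and a barrier is counted from the complex of the two partners, unless something else is named. Alongside this, by bond order is meant the Wiberg bond order in the IAO basis, by charge the IAO charge.

The atoms to watch are N3 and C5, then N1 and C9. What do N3-C5 and N1-C9 measure on the way up to the transition state?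

27% of the way along the stretch of the path in which the bonds change, the electronic energy at B3LYP-D3(BJ)/def2-SVP in the gas phase lies 13.0 kcal/mol above the complex of the two partners; N3-C5 measures 2.17 Å (bond order 0.21), N1-C9 measures 2.58 Å (0.09).

Where does the transition state lie?

The transition state lies at 46% of the stretch of the path in which the bonds change.

How far have the two forming bonds come at that point?

Early or late is judged here by the bond orders: on average the two forming bonds have come 37% of their way at the transition state (early under 40%, late over 60%), which makes it early; the place on the way, in per cent of the stretch, is a second measure.

How high does the transition state stand?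

The calculation gives a barrier that comes to 17.3 kcal/mol above the complex of the two partners, in electronic energy at B3LYP-D3(BJ)/def2-SVP in the gas phase. Next to this stands a barrier that comes to 20.4 kcal/mol above the complex of the two partners, in electronic energy at ωB97M-V/def2-TZVP//B3LYP-D3(BJ)/def2-SVP in the gas phase.

The same four atoms, N3, C5, N1 and C9, are the ones to watch on the far side of the transition state. What do N3-C5 and N1-C9 measure on the way down?

75% of the way along the stretch of the path in which the bonds change, the electronic energy at B3LYP-D3(BJ)/def2-SVP in the gas phase lies 6.4 kcal/mol above the complex of the two partners; N3-C5 measures 1.57 Å (bond order 0.86), N1-C9 measures 2.05 Å (0.55).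

From the point at 75% of that stretch the energy has 16.4 kcal/mol yet to fall to the minimum at the product end of the path. The step as a whole comes to a reaction energy of -10.0 kcal/mol between the minima at the two ends of the path, in electronic energy at B3LYP-D3(BJ)/def2-SVP in the gas phase.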